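Bonds to keep straight in `CC(=O)c1ccc([C:1]2=[C:7](C)[CH2:6][N:4]=[N:9][CH2:8]2)cc1>>CC(=O)c1ccc([C:1]([C:7](C)=[CH2:6])=[CH2:8])cc1.[N:4]#[N:9]`: C6-N4 and C8-N9 are the two that have to break. Nothing has to be made between atoms that start out unconnected, and that is worth writing down, because all the other changes happen along bonds already present.

The left side is `CC(=O)c1ccc([C:1]2=[C:7](C)[CH2:6][N:4]=[N:9][CH2:8]2)cc1`, a six-membered ring of C1, C7, C6, N4, N9 and C8, with one double bond between C1 and C7 and another between N4 and N9. The right side is the diene `C=C(C)C(=C)c1ccc(C(C)=O)cc1` plus dinitrogen, `N#N`.

The step drawn here, read from left to right, is a retro-Diels-Alder loss of dinitrogen from a 3,6-dihydropyridazine to a diene.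

Now walk round the ring. C6 is a methylene carbon with N4 on one side and C7 on the other. C8 is the other methylene carbon, with N9 on one side and C1 on the other. N4 and N9 are joined to each other and carry nothing else, so with C6-N4 and C8-N9 broken, the pair leaves as one molecule of dinitrogen. The remaining four carbons stay connected as the chain C8, C1, C7, C6, and that chain is the diene.

The remaining changes are changes of bond order. C6-C7 rises to a double bond. C1-C8 rises to a double bond. C7-C1 drops to a single bond. N9-N4 rises to a triple bond.

Next, what sits on these atoms. C1 carries a phenyl ring, and that ring has an acetyl group para to C1. C7 carries a methyl group. C6 and C8 carry two hydrogens each and end up as the bare methylene ends of the diene. So the inner carbons of the chain hold one substituent each, and each methylene end has a substituted neighbour: C8 sits next to the aryl-bearing C1, C6 next to the methyl-bearing C7. The two sides of the ring differ in just that, aryl on one and methyl on the other, so C6-N4 and C8-N9 are different bonds as drawn. The acetyl group, the phenyl ring and the methyl group keep all their own bonds from left to right.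

At B3LYP-D3(BJ)/def2-SVP in the gas phase: electronic energies, counted from the minimum at the reactant end of the path; a bond's progress is the share made of its change in Wiberg bond order between the path's two ends.

11.6 kcal/mol is the barrier, -30.3 kcal/mol the reaction energy.

The saddle point has C6-N4 at 1.90 Å (bond order 0.54) and C8-N9 at 1.79 Å (bond order 0.61).

There the two breaking bonds have come 40% of their way on the mean; in its class, 274 steps computed alike, the median is 38% and eight of ten lie between 35% and 41%: this step lies at the upper edge of that span, within a point of its end.

Halved at the median of their reaction energies, -31.5 kcal/mol, these steps show a median of 38% at the saddle points of the more downhill half and of 39% in the other half: within a point of each other: in this class the two halves do not part; this step is of the less downhill half.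

Three classes computed alike, in the order of their median reaction energies, each with that median and with the median of how far the bonds have come at its saddle points: this step's own class, 274 steps: -31.5 kcal/mol, 38%; 251 steps of the kind a [2+2] cycloaddition of two ketenes to a 4-alkylidene beta-lactone (the diketene type): -30.8 kcal/mol, 33%; 54 steps of the kind an ester pyrolysis (syn elimination of an acid from a carboxylic or carbonic ester): +9.6 kcal/mol, 53%.

Within 3 points of the median of this step's class: there lie eight of ten or more of its steps, and so much a next step of the class has to allow for. With the geometries unchanged, a better level, ωB97M-V/def2-TZVP, gives this step a reaction energy of -35.5 kcal/mol. At ωB97M-V/def2-TZVP the median reaction energy for this step's class would be about -36 kcal/mol in place of -31.5 kcal/mol.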